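In the reaction `COC(=O)[C:6](=[CH2:1])[CH2:2][O:5][S@:3](=O)C(C)(C)C>>COC(=O)[C:6]([CH2:1][S:3](=O)(C(C)(C)C)=[O:5])=[CH2:2]`, the reacting skeleton is a chain of three carbons. The inner alkene carbon C6 carries the methyl ester group. Its neighbours are the terminal methylene C1, joined by the double bond, and the methylene C2, joined by a single bond. C2 bears O5, and O5 is bonded to the sulfur S3, which also carries a tert-butyl group and a second oxygen. S3 is a stereocentre in the reactant as drawn; in the product it bears two oxygens and is a stereocentre no longer. Reading across the arrow, C1-S3 forms and C2-O5 breaks. C1-C6 drops to a single bond, while C6-C2 rises to a double bond. O5-S3 also rises to a double bond. The ester group stays on C6 and the tert-butyl group stays on S3.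

The step drawn here, read from left to right, is a [2,3] rearrangement of an allyl sulfinate to an allyl sulfone.

At the saddle point the reacting atoms form a ring of five atoms. That saddle point and the minima on both sides were optimised at B3LYP-D3(BJ)/def2-SVP in the gas phase, and each further level named below is a single-point calculation on those optimised structures. How high is the barrier at the level of the optimisation, and what is the energy of the whole step? What does each further level give, and how far does its barrier lie from the first value?

Energies are given in electronic energy at B3LYP-D3(BJ)/def2-SVP in the gas phase and a barrier is counted from the reactant at its lowest located minimum, unless something else is named. The optimised saddle point carries a barrier that comes to 32.3 kcal/mol above the reactant at its lowest located minimum, in electronic energy at B3LYP-D3(BJ)/def2-SVP in the gas phase. Between the two end structures the calculation finds a 0.4 kcal/mol reaction energy between the reactant and the product, each at its lowest located minimum, in electronic energy at B3LYP-D3(BJ)/def2-SVP in the gas phase.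

The series continues with a first single point, which yields a barrier that comes to 38.1 kcal/mol above the reactant at its lowest located minimum, in electronic energy at M06-2X/6-31G(d)//B3LYP-D3(BJ)/def2-SVP in the gas phase. For the two end structures it yields a -2.3 kcal/mol reaction energy between the reactant and the product, each at its lowest located minimum, in electronic energy at M06-2X/6-31G(d)//B3LYP-D3(BJ)/def2-SVP in the gas phase. With B3LYP-D3(BJ)/def2-SVP as the reference, M06-2X/6-31G(d)//B3LYP-D3(BJ)/def2-SVP gives a barrier, counted from the reactant at its lowest located minimum, that is 5.8 kcal/mol higher, in electronic energy in the gas phase.

The next level differs from that one in the basis set alone. The saddle point now carries a barrier that comes to 33.2 kcal/mol above the reactant at its lowest located minimum, in electronic energy at M06-2X/def2-TZVP//B3LYP-D3(BJ)/def2-SVP in the gas phase. The end structures are separated by a -11.4 kcal/mol reaction energy between the reactant and the product, each at its lowest located minimum, in electronic energy at M06-2X/def2-TZVP//B3LYP-D3(BJ)/def2-SVP in the gas phase. With B3LYP-D3(BJ)/def2-SVP as the reference, M06-2X/def2-TZVP//B3LYP-D3(BJ)/def2-SVP moves the barrier, counted from the reactant at its lowest located minimum, by no more than 0.9 kcal/mol, in electronic energy in the gas phase: the two values count as about the same.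

Two levels remain, and they differ from each other in the basis set alone. The first of them, ωB97X-D/def2-SVP, assigns the saddle point a barrier that comes to 37.6 kcal/mol above the reactant at its lowest located minimum, in electronic energy at ωB97X-D/def2-SVP//B3LYP-D3(BJ)/def2-SVP in the gas phase. The end structures then show a -2.2 kcal/mol reaction energy between the reactant and the product, each at its lowest located minimum, in electronic energy at ωB97X-D/def2-SVP//B3LYP-D3(BJ)/def2-SVP in the gas phase. With B3LYP-D3(BJ)/def2-SVP as the reference, ωB97X-D/def2-SVP//B3LYP-D3(BJ)/def2-SVP gives a barrier, counted from the reactant at its lowest located minimum, that is 5.3 kcal/mol higher, in electronic energy in the gas phase.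

The last single point yields a barrier that comes to 30.5 kcal/mol above the reactant at its lowest located minimum, in electronic energy at ωB97X-D/def2-TZVP//B3LYP-D3(BJ)/def2-SVP in the gas phase. For the end structures it yields a -15.9 kcal/mol reaction energy between the reactant and the product, each at its lowest located minimum, in electronic energy at ωB97X-D/def2-TZVP//B3LYP-D3(BJ)/def2-SVP in the gas phase. With B3LYP-D3(BJ)/def2-SVP as the reference, ωB97X-D/def2-TZVP//B3LYP-D3(BJ)/def2-SVP gives a barrier, counted from the reactant at its lowest located minimum, that is 1.8 kcal/mol lower, in electronic energy in the gas phase.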